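What am I looking at? `CO/[C:9](N)=[CH:1]\[NH2:2]>>CO[CH:9](N)[C-:1]=[NH2+:2]` is the first reaction. I name four atoms. I take them one by one. C9 is one carbon of an alkene. It bears a methoxy group and an amino group, and neither of these is labelled. C1 is the other alkene carbon. It bears the hydrogen H1 and the nitrogen N2. N2 is the nitrogen of a second amino group, with two hydrogens of its own. H1 is the one hydrogen on C1. That is the whole skeleton: a double bond between two carbons, with one oxygen group and two nitrogen groups around it.

Now the right side. The former H1 stands on C9. C1-H1 breaks. C9-H1 forms. The hydrogen goes from one carbon to the carbon next to it. C9 now has four single bonds: to the methoxy oxygen, to the amino nitrogen, to the former H1 and to C1. C9-C1 drops to a single bond. N2-C1 rises to a double bond. C1 has two neighbours and a negative formal charge. N2 keeps both hydrogens and carries a positive formal charge. New at the end are a saturated carbon where an alkene carbon was, and a pair of opposite formal charges on adjacent atoms. At the saddle point three of the four named atoms form a ring. N2 stands outside it.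

I count the bonds to hydrogen in this reactant. Three in the methyl group, two in each amino group, one on C1. Eight.

`[H]/[N:6]=[C:7](/[CH:14]=[CH:5]\[C:12](C)=[O:8])[NH:11]C>>C[C:12]1([NH:11]C)[O:8][CH:5]1[CH:14]=[C:7]=[NH:6]` is the second reaction. Seven atoms carry labels. N6 is an imine nitrogen with one hydrogen. C7 is the carbon double-bonded to it. C7 also bears N11, the nitrogen of a methylamino group, and the chain carbon C14. C14 and C5 are the two carbons of an alkene, each with one hydrogen. C5 is joined to C12. C12 is a ketone carbon with a methyl group, and O8 is its carbonyl oxygen. An open chain, then, with the nitrogen groups at one end and the ketone at the other.

The right side again. N11 has left C7 and stands on C12, with its methyl group and its hydrogen still on it. N11-C7 breaks. N11-C12 forms. O8 reaches across to C5, and C5-O8 forms. C12-O8 drops to a single bond. The product holds a ring of three atoms, two carbons and one oxygen. C14-C5 drops to a single bond. C7-C14 rises to a double bond. C7 now has two double bonds, one to C14 and one to N6, and nothing else. N6 keeps its hydrogen. New at the end are the oxygen ring, a carbon that bears both oxygen and nitrogen, and a cumulated unit of two carbons and a nitrogen. At the saddle point six of the seven named atoms form a ring.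

The bonds to hydrogen here: one on N6, one on N11, one each on C14 and C5, three in each of the two methyl groups. Ten. None of the ten is among the bonds that form or break.

Where are the two alike? Each reactant is an open chain with an alkene and nitrogen groups. Each turns a double bond between carbons into a single one. Each gives one product. Where do they part? In the first reaction one bond forms and one breaks. In the second two form and one breaks. The first moves a hydrogen and ends with formal charges. The second moves a methylamino group, closes a ring through oxygen and ends with no formal charge drawn.

Sorting the pair by what moves, in the first reaction a hydrogen is among the atoms whose bonds form or break, in the second reaction none is; both start from one molecule and end as one.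

The level is ωB97M-V/def2-TZVP on geometries from B3LYP-D3(BJ)/def2-SVP in the gas phase throughout; each barrier is counted from the minimum at the reactant end of the path. Temperature 298.15 K; zero-point and thermal terms from a frequency calculation at B3LYP-D3(BJ)/def2-SVP. From electronic energy to free energy, the first reaction's barrier in kcal/mol reads 54.5 (electronic energy), 51.4 (zero-point energy added), 51.2 (enthalpy), 51.3 (free energy, harmonic, 1 atm), 51.5 (free energy, low modes after Grimme, 1 M). For the second reaction, in kcal/mol: 54.9 in electronic energy, 53.7 with zero-point energy, 53.0 as an enthalpy, 55.7 as a free energy (harmonic, 1 atm), 55.1 as a free energy (low modes after Grimme, 1 M). A move of the standard state from 1 atm to 1 M changes neither free-energy barrier: one species goes in and one saddle point comes out in each reaction. What is left of the last step once the standard state is set aside, +0.2 in the first reaction and -0.6 kcal/mol in the second, is the low modes' treatment after Grimme.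

Back to the migrating hydrogen and the migrating methylamino group: with zero-point energy the first reaction's barrier changes by -3.1 and the second reaction's by -1.2 kcal/mol: the lower step, by 1.9 kcal/mol, is the first reaction's. With C1-H1 on my list of bonds that break, I turn to the stretches: above 2,500 cm-1 the first reaction has eight modes in the reactant and seven at the saddle point, the second ten and ten; in both the first count equals the number of bonds to hydrogen atoms; C1-H1, the one bond to hydrogen that breaks in the first reaction, stands beside one such mode that is missing at its saddle point; the second reaction has no bond to hydrogen that breaks and keeps every such mode. Hydrogen stretches on one side, everything else on the other: of the two zero-point steps the modes above 2,500 cm-1 give -4.4 in the first reaction and +0.6 kcal/mol in the second, 5.0 kcal/mol apart, the lower in the first reaction; all other modes together give +1.3 in the first and -1.8 kcal/mol in the second. I hold my pair up, a hydrogen shift beside a methylamino shift with ring closure, and in this pair, as in 79 of 100 of its kind, the lower zero-point step is that of the reaction with a hydrogen among the atoms whose bonds form or break. The modes above 2,500 cm-1 are the stretches of the bonds to hydrogen; in the first reaction the one such bond that breaks has no stretch of that kind at the saddle point: it has become the motion over the barrier, which carries no zero-point energy: so the first reaction's barrier with zero-point energy falls. For my hydrogen that goes from C1 to C9, -3.1 kcal/mol is the first reaction's zero-point step; the 830 reactions from one molecule, where a hydrogen goes from carbon to carbon, have a median of -3.7, with the first tenth at -5.2 and the last at -2.7 kcal/mol: it lies between the two tenths. Next the methylamino shift that closes its ring of six at the saddle point: -1.2 kcal/mol is the second reaction's zero-point step; the 117 reactions from one molecule with no hydrogen among the atoms whose bonds form or break, whose changing bonds close a ring of six, have a median of -2.2, with the first tenth at -3.9 and the last at -0.5 kcal/mol: it lies between the two tenths. Finally, hydrogen shift beside ring closure: the two barriers, within 1.0 kcal/mol of each other in electronic energy, lie 3.6 kcal/mol apart in free energy (low modes after Grimme, 1 M), the second reaction's the higher.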